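Study note: a tertiary alcohol with a primary amide two methylene carbons away from the alcohol carbon, `C[CH2:2][C:1](C)(CC[C:7](N)=[O:4])[OH:9]>>C[CH2:2][C:7](N)(CC[C:1](C)=[O:9])[OH:4]`.

In this step a carbon-carbon bond forms, a hydrogen-oxygen bond forms, a carbon-carbon bond breaks, a hydrogen-oxygen bond breaks, a carbon-oxygen single bond becomes a double bond and a carbon-oxygen double bond becomes a single bond; the steps of its class, steps that start from one molecule, taken from two public data sets and computed anew, all share this pattern of bonds between the same elements. Membership goes by the changing bonds and by which of them share an atom, not by what else the molecule bears; the largest member has 10 non-hydrogen atoms.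

C1 is the alcohol carbon. It carries a methyl group, an ethyl group attached through its methylene carbon C2, the hydroxyl oxygen O9 with its hydrogen H9, and the chain of two methylene carbons. That chain ends at C7, the amide carbon, which carries the amino group and the carbonyl oxygen O4. Neither C1 nor C7 bears a hydrogen in the reactant. There is one molecule on each side of the arrow, with the same atoms and no formal charge anywhere.

Reading across the arrow, the ethyl group changes carbon: C1-C2 breaks and C2-C7 forms. The hydrogen changes oxygen: O9-H9 breaks and O4-H9 forms. C1-O9 rises to a double bond, and C7-O4 drops to a single bond. At the saddle point the reacting atoms form a ring of six atoms: C1, C2, C7, O4, H9 and O9, each joined to the next by a changing bond, with O9 closing back onto C1.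

What is new in the product: C1 is a ketone carbon, bearing the methyl group, the chain and the carbonyl oxygen O9. C7 bears the ethyl group, the amino group, the hydroxyl O4-H9 and the chain.

Barriers from the minimum at the reactant end of the path, in electronic energy, in the gas phase, on geometries optimised at B3LYP-D3(BJ)/def2-SVP. The barrier of this step: 72.2 kcal/mol at B3LYP/def2-SVP; 69.3 kcal/mol at B3LYP-D3(BJ)/def2-SVP; the move, -2.9 kcal/mol. In its class, 178 steps computed alike, the same change comes to -0.9 kcal/mol in the median and to between -1.9 kcal/mol and 0.0 kcal/mol in eight of ten: this step lies under the lower end of that span. A median move of -0.9 kcal/mol is less than the scatter around it: the allowance counts for more than the median; for a next step computed alike expect the barrier at B3LYP-D3(BJ)/def2-SVP within 1.0 kcal/mol of its barrier at B3LYP/def2-SVP plus the class's median: in the class itself that held for eight of ten or more of the steps. Left as it stands, this step's 72.2 kcal/mol at B3LYP/def2-SVP lies 2.9 kcal/mol from its barrier at B3LYP-D3(BJ)/def2-SVP; adding the median gives 71.3 kcal/mol and leaves 2.0 kcal/mol: outside the allowance. This step is one of the 178 steps counted.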